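Look at the two structures with me and hear what went through the forecaster's mind at first sight. The forecaster thought of a small dipole closing onto an alkene to build a five-membered ring. The forecaster reasoned that the dipole's filled orbital would interact chiefly with the alkene's empty orbital, and that this should bring the barrier down. It reasoned that the carbon end of the dipole would run ahead, so the carbon-carbon contact was expected to be the tighter one and the nitrogen-carbon contact was expected to stay long. The forecaster argued that the dipole should be high in energy and that the reaction should release a great deal of energy. The forecaster concluded that the transition state should come early.

Now let us name things properly. In the labels we use from here on, partner A is `[CH:5]#[N+:1][NH-:4]`, which bears N1, N4 and C5, and partner B is `O=C1[CH:8]=[CH:6]C(=O)N1C1CC1`, which bears C6 and C8. What can you read off the drawings alone? C5 and N4 are the two ends of the three-atom chain of partner A, with N1 between them. C6 and C8 are the two alkene carbons in the five-membered imide ring of partner B, each next to a carbonyl group, and the ring nitrogen carries a cyclopropyl group. Two bonds form: C5-C8 is a new bond, and N4-C6 is a new bond. With N1 the reacting atoms make a ring of five atoms at the transition state.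

How close have the ends come at the saddle point? Take the carbon end to begin with: the optimised structure has a C5-C8 distance of 2.33 Å at the transition state. For this contact, the forecast of 2.20 Å for C5-C8 is 0.13 Å shorter than the calculated value and counts as a hit. Then the nitrogen end, where the same structure shows an N4-C6 distance of 2.38 Å. The forecast of 2.55 Å for N4-C6 is 0.17 Å longer than the calculated value.

Distances are one measure; how much bonding is there? A word on definitions before you read any such figure: bond orders are Wiberg bond orders in the IAO basis and charges are IAO charges, at B3LYP-D3(BJ)/def2-SVP. In the calculation C5-C8 has made 24% of its change in bond order at the transition state, and N4-C6 has made 21% of its change in bond order. You can also look at the pair as a whole: on average the two forming bonds stand at 23% of their change in bond order. On the question of where along the path the saddle point sits, the blind forecast that the transition state would be early holds: this is an early transition state.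

Which way does charge move between the two molecules? At this geometry partner A has given up 0.15 e of charge at the transition state. The frontier orbitals can be set beside that: the gap from the HOMO of partner A to the LUMO of partner B at B3LYP-D3(BJ)/def2-SVP, 3.7 eV, is smaller than the gap from the HOMO of partner B to the LUMO of partner A at B3LYP-D3(BJ)/def2-SVP, 6.4 eV.

That leaves the height of the saddle point. You need the convention before the number: barriers are counted from the separated molecules; unless something else is named they are given in electronic energy with zero-point energy, in the gas phase, at ωB97M-V/def2-TZVP//B3LYP-D3(BJ)/def2-SVP. What does the climb come out as? The computed answer is a 1.3 kcal/mol barrier in electronic energy with zero-point energy above the separated molecules at ωB97M-V/def2-TZVP//B3LYP-D3(BJ)/def2-SVP in the gas phase. As to that height, the blind forecast of 8.0 kcal/mol for the barrier in electronic energy with zero-point energy above the separated molecules at ωB97M-V/def2-TZVP//B3LYP-D3(BJ)/def2-SVP in the gas phase lies 6.7 kcal/mol over the calculated value.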